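Let us begin at the reactant end of the path, where you have one open chain and every bond stands as drawn. Here is the whole step: `F/[CH:1]=[CH:4]/[CH:3]=[CH:9]/COC[CH:7]=[CH2:8]>>F[C@@H:1]1[CH2:8][C@@H:7]2COC[C@@H:9]2[CH:3]=[CH:4]1`. As drawn, from left to right, this step is an intramolecular Diels-Alder reaction.

Walk along the chain with me, starting at the fluorine. C1 carries the fluorine and is double-bonded to C4. C4 is singly bonded to C3, and C3 is double-bonded to C9. From C9 you pass a methylene group, the ether oxygen and a second methylene group, and you arrive at C7. C7 is double-bonded to C8, the terminal carbon of the chain.

What has to change? Compare the two sides of the arrow. C9-C7 forms and C1-C8 forms, so two new bonds appear. C4-C1, C9-C3 and C7-C8 each drop to a single bond, and C3-C4 rises to a double bond. The ether oxygen keeps both its bonds, and the fluorine is still on C1.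

What do you get? The product has two fused rings: a six-membered carbon ring holding one double bond, and a five-membered ring holding the oxygen.

All of that you can read off the drawing. For the rest we need the calculation. As we walk the path, unless the sentence names something else, read every energy as electronic energy at B3LYP-D3(BJ)/def2-SVP in the gas phase and every barrier as measured from the minimum at the reactant end of the path. By bond order is meant the Wiberg bond order in the IAO basis.

Now look at the atoms C9 and C7, and at C1 and C8. The point at 27% of the stretch of the path in which the bonds change has an electronic energy at B3LYP-D3(BJ)/def2-SVP in the gas phase of 13.6 kcal/mol above the minimum at the reactant end of the path, with 2.47 Å for C9-C7 (bond order 0.13), 2.41 Å for C1-C8 (0.16).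

Where does the transition state lie? The transition state is reached at 44% of the stretch of the path in which the bonds change. And how high is it? The climb comes out as a 16.7 kcal/mol barrier at B3LYP-D3(BJ)/def2-SVP in the gas phase, in electronic energy, above the minimum at the reactant end of the path. Beside it stands a 21.6 kcal/mol barrier at ωB97M-V/def2-TZVP//B3LYP-D3(BJ)/def2-SVP in the gas phase, in electronic energy, above the minimum at the reactant end of the path.

Is this transition state early or late? At the transition state the two forming bonds stand, on average, at 34% of their change in bond order; under 40% counts as early and over 60% as late, so it is early; the per cent of the stretch measures something else, the place on the way. Along the path the bonds change in one stage. The transition state has the cis shape: the two rings meet at a reacting carbon-carbon bond, and the ring fusion is cis.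

Now go on past the transition state and look again at C9-C7 and C1-C8. The point at 95% of the stretch of the path in which the bonds change has an electronic energy at B3LYP-D3(BJ)/def2-SVP in the gas phase of 24.2 kcal/mol below the minimum at the reactant end of the path, with 1.74 Å for C9-C7 (bond order 0.90), 1.65 Å for C1-C8 (0.94). From the point at 95% of that stretch the energy has 16.4 kcal/mol yet to fall to the minimum at the product end of the path. The calculation gives a -40.6 kcal/mol reaction energy at B3LYP-D3(BJ)/def2-SVP in the gas phase, in electronic energy, between the minima at the two ends of the path.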